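`Cc1cccc[c:2]1[O:9]/[C:6](C)=[N:4]/C`

Bonds to make and break, C2-N4 and C2-O9, both at one ring carbon, in this reaction: `Cc1cccc[c:2]1[O:9]/[C:6](C)=[N:4]/C>>Cc1cccc[c:2]1[N:4](C)[C:6](C)=[O:9]`. The step drawn here, read from left to right, is a Chapman rearrangement.

The reactant, `C/[N:4]=[C:6](\C)[O:9][c:2]1ccccc1C`, is an aryl imidate: one neutral molecule, with no partner and no added reagent. Its benzene ring has six carbons and carries two substituents on neighbouring carbons. None of the ring's own bonds is among the changes. C2 is the ring carbon bound to O9, and the ring carbon next to C2 carries a methyl group. No bond to that methyl group changes. O9 has two neighbours, C2 and C6, and links the ring to the imidate carbon. C6 has three neighbours: O9 by a single bond, N4 by a double bond, and a methyl group. N4 has two neighbours: C6 and its own methyl group. No atom in the drawing carries a formal charge, and no hydrogen changes place.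

Two things happen at the reacting atoms. C2-O9 breaks and C2-N4 forms, so C2 stays in the ring and trades its oxygen for a nitrogen. Around C6, O9-C6 rises to a double bond and C6-N4 drops to a single bond. The methyl groups on C6 and N4 stay on those atoms.

The product, `C[C:6](=[O:9])[N:4](C)[c:2]1ccccc1C`, is a tertiary amide and an isomer of the reactant. New in it are the C2-N4 bond and the carbonyl group at C6. N4 now bears the ring, C6 and its methyl group, and O9 is bound to C6 alone.

Barriers from the reactant at its lowest located minimum, in electronic energy, in the gas phase, on geometries optimised at B3LYP-D3(BJ)/def2-SVP. 41.5 kcal/mol at B3LYP-D3(BJ)/def2-SVP, 42.5 kcal/mol at ωB97M-V/def2-TZVP: this step's barrier moves by +1.0 kcal/mol between the two. The class's own record, 102 steps computed alike: a median move of +0.3 kcal/mol, eight of ten from -0.8 kcal/mol to +1.2 kcal/mol: this step lies inside that span. Between B3LYP-D3(BJ)/def2-SVP and ωB97M-V/def2-TZVP the class's median move is small, +0.3 kcal/mol: on a next step of this class computed alike it is the allowance that counts: 1.1 kcal/mol around the barrier at B3LYP-D3(BJ)/def2-SVP with the median added, as in eight of ten or more of these steps. This step's own sum, 41.8 kcal/mol, misses its barrier at ωB97M-V/def2-TZVP by 0.7 kcal/mol: within the allowance.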